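Look at the two drawings before anything else. The first reactant is `[H]/[N:9]=[N+:4](/CN)[CH2-:1]`: a central N4 carrying a formal positive charge, drawn with a double bond to N9, which bears one hydrogen, and with a single bond to C1, a methylene carbon carrying a formal negative charge. The third group on N4 is an aminomethyl arm. The second reactant is `C=[CH:5]C`. Its inner alkene carbon, C5, holds a methyl group, the double bond to the outer methylene carbon, and one hydrogen, H5. The product is a single molecule, `C=[C:5](C)[NH:9][N:4](CN)[CH3:1]`.

Which bonds have to change? Set the reactants beside the product. N9-C5 forms. C1-H5 forms, so C1 is a methyl carbon in the product. C5-H5 breaks. The double bond of the alkene is drawn in the same place on both sides. N4-N9 drops to a single bond. What ring do the reacting atoms make? C1, N4, N9, C5 and H5 close a ring of five atoms at the transition state.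

What would you guess from the drawings alone? A forecaster who saw only the structures reasoned that the hydrogen to be given up is vinylic and that its bond to carbon should therefore be strong. The forecaster argued that attack by nitrogen and loss of hydrogen would both fall on one carbon that also carries a methyl group. The forecaster judged the carbanionic end of the first reactant to be basic and its terminal nitrogen to be nucleophilic, but it thought propene would be a poor partner for that nitrogen. The barrier was therefore expected to be high. The forecaster also pictured the nitrogen lone pair approaching C5 while the hydrogen would have only begun to leave, so it expected N9-C5 to be the further along of the two, with C5-H5 stretched moderately and N9-C5 still long.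

Now the saddle point itself. How long are the three bonds there? The calculation gives lengths of 1.49 Å for C1-H5 and 1.99 Å for N9-C5 and 1.32 Å for C5-H5 at the transition state. On the new bond to nitrogen: the forecast of 1.95 Å for N9-C5 was 0.04 Å too short, which counts as a hit. On the bond to hydrogen that is given up: the forecast of 1.32 Å for C5-H5 was exactly right, which counts as a hit.

Next you turn to bond orders. One convention is needed: the charges are IAO charges and the bond orders are of Wiberg's kind, in the IAO basis, at B3LYP-D3(BJ)/def2-SVP on the data set's geometries. How far has each bond come? On the two forming bonds: N9-C5 has made 45% of its change in bond order at the transition state, and C1-H5 has made 43% of its change in bond order. For the breaking bond, C5-H5 has made 42% of its change in bond order. The calculation's own comparison of the two forming bonds is that at the transition state, N9-C5 and C1-H5 are about equally far along. On N9-C5 and C5-H5: the blind forecast that N9-C5 would be further along than C5-H5 at the transition state stays open: the calculation does not settle it. The whole ring is described by a synchronicity of 0.98 at the transition state, and the saddle point is central. What of the two bonds inside the first reactant? The calculation gives a bond order of 1.22 for C1-N4 at the transition state and a bond order of 1.23 for N4-N9.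

Only now do you ask how high the climb is. For that, energies are given in electronic energy at B3LYP-D3/TZVP in the gas phase, unless something else is named, and a barrier is counted from the separate reactants, each as the data set optimised it on its own. The RGD1 data set gives the energies, at B3LYP-D3/TZVP; ours, on the set's geometries, are the bond orders and charges, at B3LYP-D3(BJ)/def2-SVP; the set assigned the saddle point to this reaction with a trained classifier, and it reports no path followed from it at a DFT level. The calculation gives a barrier in electronic energy at B3LYP-D3/TZVP in the gas phase (above the separate reactants, each as the data set optimised it on its own) that comes to 37.6 kcal/mol. On that height: the blind forecast of 35.0 kcal/mol for the barrier in electronic energy at B3LYP-D3/TZVP in the gas phase (above the separate reactants, each as the data set optimised it on its own) was 2.6 kcal/mol too low. How do the two sides compare? The calculation gives a reaction energy in electronic energy at B3LYP-D3/TZVP in the gas phase (between the molecules of the two sides, each as the data set optimised it on its own) that comes to -32.2 kcal/mol. And the way back? For the reverse reaction the calculation gives a reverse barrier of 69.8 kcal/mol in electronic energy at B3LYP-D3/TZVP in the gas phase (above the product as the data set optimised it on its own).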